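Notes on one rearrangement, starting from the drawing: `C[O:1][CH2:9][CH:4](O)[CH2:3]N>>C[O:1][CH:4](O)[CH2:9][CH2:3]N`. In the reactant O1 carries a methyl group and sits on C9. C9 is a methylene carbon joined to C4, and C4 bears a hydroxyl group and C3. C3 is a methylene carbon with the amino group on it. In the product O1 sits on C4, which keeps its hydroxyl group, and C3 sits on C9. The methoxy group and the aminomethyl group have traded places across the carbon-carbon bond joining C4 and C9.

Four bonds change: C9-C3 forms, C4-O1 forms, C4-C3 breaks and C9-O1 breaks. The reacting atoms C9, C3, C4 and O1 make a ring of four atoms at the transition state.

The forecaster reasoned that two strong sigma bonds would be half broken at once. It argued that a neutral molecule would offer no leaving group and no charge to pay for that. It thought that the four-membered arrangement would overlap poorly. It expected the barrier to carry that whole cost.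

The forecaster reasoned that the hydroxyl group on C4 should stabilize positive character at C4. It pictured C3 sliding from C4 toward C9 with its bonding pair, and it pictured O1 letting go of C9 only then. It concluded that C9-C3 would change before C9-O1. It reasoned that this offset would make the path run in two stages through one saddle, an earlier carbon shift and a later oxygen shift. The forecaster expected a central transition state, with bond breaking and bond making of comparable extent at the saddle.

For everything from here on, energies are given in electronic energy at B3LYP-D3(BJ)/def2-SVP in the gas phase, unless something else is named, and a barrier is counted from the minimum at the reactant end of the path. Also, bond orders are Wiberg bond orders in the IAO basis.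

The bonds to watch from the reactant side are C4-C3 and C9-O1, the two that must break. At 3% of the stretch of the path in which the bonds change the electronic energy at B3LYP-D3(BJ)/def2-SVP in the gas phase is 27.4 kcal/mol above the minimum at the reactant end of the path, with C9-C3 at 2.50 Å (bond order 0.02), C4-O1 at 2.52 Å (0.03), C4-C3 at 1.86 Å (0.82), C9-O1 at 1.54 Å (0.90).

Where does the transition state lie? The transition state comes at 43% of the stretch of the path in which the bonds change. The blind forecast that the transition state would be central holds: judged by how far the bond changes have come at the transition state, 50% on average (under 40% early, over 60% late), the transition state is central; the per cent of the stretch says where it lies on the way, which is another measure.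

How high is that saddle? The calculation gives a barrier in electronic energy above the minimum at the reactant end of the path at ωB97M-V/def2-TZVP//B3LYP-D3(BJ)/def2-SVP in the gas phase that comes to 93.8 kcal/mol. The path itself carries a barrier in electronic energy above the minimum at the reactant end of the path at B3LYP-D3(BJ)/def2-SVP in the gas phase that comes to 87.7 kcal/mol. The blind forecast of 70.0 kcal/mol for the barrier in electronic energy above the minimum at the reactant end of the path at B3LYP-D3(BJ)/def2-SVP in the gas phase was 17.7 kcal/mol too low.

Do the bonds change together or one after the other? The blind forecast that C9-C3 would change before C9-O1 along the path does not hold: along the path C9-O1 changes before C9-C3. C9-O1 reaches half of its change at 29% of the stretch of the path in which the bonds change, and C9-C3 reaches half of its change at 49% of that stretch. Turning to the oxygen on C4, C4-O1 reaches half of its change at 71% of that stretch. On the shape of the path, the blind forecast that the path would run in two stages does not hold: the path runs in one stage.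

Now the two bonds that form, C9-C3 and C4-O1. At 76% of the stretch of the path in which the bonds change the electronic energy at B3LYP-D3(BJ)/def2-SVP in the gas phase is 47.4 kcal/mol above the minimum at the reactant end of the path, with C9-C3 at 1.62 Å (bond order 0.91), C4-O1 at 2.16 Å (0.54), C4-C3 at 2.44 Å (0.02), C9-O1 at 2.48 Å (0.01). The point at 76% of that stretch is not the path's end: its energy stands 54.3 kcal/mol above the minimum at the product end of the path. The step comes with a -6.9 kcal/mol reaction energy in electronic energy between the minima at the two ends of the path at B3LYP-D3(BJ)/def2-SVP in the gas phase.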